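Look at the two molecules on the board today: `[CH2:5]=[CH:3][CH:1]=[CH2:8]` and `CC(=O)[C:4](C)=[CH2:2]`. Both paths begin from this same pair, and both are drawn as the same reaction: `[CH2:5]=[CH:3][CH:1]=[CH2:8].CC(=O)[C:4](C)=[CH2:2]>>CC(=O)[C@:4]1(C)[CH2:8][CH:1]=[CH:3][CH2:5][CH2:2]1`. What differs between the paths? The bonds stay the same, and the difference lies in the name: one path goes exo, the other endo, and each passes through its own transition state.

Start by reading the structures. The hydrocarbon is a chain of four carbons, C5, C3, C1 and C8, with double bonds at C5-C3 and C1-C8. In the ketone, C2 is a methylene end, double-bonded to C4, and C4 carries a methyl group and an acetyl group. What has to happen? The two ends of the chain must reach the two carbons of that double bond: C5-C2 forms, and C8-C4 forms. C5-C3, C1-C8 and C2-C4 each drop to a single bond, and C3-C1 rises to a double bond. Now count the atoms of the new ring: C5, C2, C4, C8, C1 and C3, six in all.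

That leaves you with open questions. How far has each new bond come at each transition state, and does one of the two run out in front? How high is each barrier? Can the exo and the endo path be told apart on any of this?

A word on the yardstick, before you follow the bonds: bond orders are Wiberg bond orders in the IAO basis, at B3LYP-D3(BJ)/def2-SVP.

Take the exo path. Its transition state has a ring of six reacting atoms, and the acetyl carbonyl group is s-cis to the reacting C2-C4 double bond. What are the two forming distances? The optimised structure has lengths of 2.07 Å for C5-C2 and 2.55 Å for C8-C4 at the exo transition state. Which of the two new bonds has come further? At the exo transition state, C5-C2 is further along than C8-C4.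

Now turn to the endo path, also with a ring of six reacting atoms, also with the acetyl carbonyl group s-cis to C2-C4. Here the calculation finds lengths of 2.05 Å for C5-C2 and 2.58 Å for C8-C4 at the endo transition state. Ask your question about the two new bonds again: at the endo transition state, C5-C2 is further along than C8-C4.

How high do these two transition states stand? Both paths begin at the same pair of molecules, and energies are given in electronic energy at ωB97M-V/def2-TZVP//B3LYP-D3(BJ)/def2-SVP in the gas phase, unless something else is named, and a barrier is counted from the separated molecules. Computed side by side, the barrier in electronic energy above the separated molecules at ωB97M-V/def2-TZVP//B3LYP-D3(BJ)/def2-SVP in the gas phase on the exo path, 19.5 kcal/mol, and that on the endo path, 19.2 kcal/mol, are about the same. Put as a gap, the barrier in electronic energy above the separated molecules at ωB97M-V/def2-TZVP//B3LYP-D3(BJ)/def2-SVP in the gas phase of the endo path and that of the exo path lie 0.3 kcal/mol apart, which counts as about the same. Can you name one path over the other? The endo path and the exo path lie too close to name a winner.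

What about the two transition states themselves, set next to each other? The two paths are about the same in the C5-C2 distance, the mean share of their change in bond order that the two forming bonds have made and the synchronicity, all at the transition state. And where do they stand on the way from the starting molecules to the ring? The transition state is early in both paths.

Where do the paths end? Both lead to the drawn product `CC(=O)[C@]1(C)CC=CCC1`, and in the calculation the reaction energy in electronic energy between the separate, relaxed molecules of the two sides at ωB97M-V/def2-TZVP//B3LYP-D3(BJ)/def2-SVP in the gas phase on the exo path, -44.3 kcal/mol, and that on the endo path, -44.3 kcal/mol, are about the same. Finally, set this beside the barriers you have just seen: the barrier in electronic energy above the separated molecules at B3LYP-D3(BJ)/def2-SVP in the gas phase on the exo path, 12.6 kcal/mol, and that on the endo path, 12.1 kcal/mol, are about the same.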